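`C[Si](C)(C)O[C:1]([CH:8]=[CH2:2])=[CH2:3].FC[CH:5]=[O:6]`

How high is the barrier of this step, and how does that number vary with the kind of energy and the level of theory? A trimethylsilyloxy group sits on C1 of the diene, and C1 is bonded to the methylene end C3 and to C8, which carries the methylene end C2. A fluoromethyl group sits on the carbonyl carbon C5 of the aldehyde, whose oxygen is O6. The step as drawn is `C[Si](C)(C)O[C:1]([CH:8]=[CH2:2])=[CH2:3].FC[CH:5]=[O:6]>>C[Si](C)(C)O[C:1]1=[CH:8][CH2:2][C@H:5](CF)[O:6][CH2:3]1`. C2-C5 forms and C3-O6 forms, closing a six-membered ring. C1-C8 rises to a double bond. C2-C8 drops to a single bond, C1-C3 drops to a single bond, and C5-O6 drops to a single bond. The step drawn here, read from left to right, is a hetero-Diels-Alder reaction of a diene with a heterodienophile.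

The forecaster reasoned that the silyloxy group would raise the diene's filled frontier orbital. It expected the fluoromethyl group to lower the carbonyl's empty orbital and help the barrier. The forecaster reasoned that a carbonyl partner would be poorer than an alkene because its pi bond should be strong. For the energy of the whole step, the forecaster reasoned that two pi bonds would be traded for two sigma bonds. It expected the conjugation of the diene to be lost. It thought the step should release less energy than an all-carbon counterpart.

For all that follows, unless the sentence names something else, read every energy as electronic energy at ωB97M-V/def2-TZVP on geometries from B3LYP-D3(BJ)/def2-SVP in the gas phase and every barrier as measured from the separated molecules. The calculation gives a barrier that comes to 25.3 kcal/mol in electronic energy above the separated molecules at ωB97M-V/def2-TZVP//B3LYP-D3(BJ)/def2-SVP in the gas phase. The blind forecast of 18.0 kcal/mol for the barrier in electronic energy above the separated molecules at ωB97M-V/def2-TZVP//B3LYP-D3(BJ)/def2-SVP in the gas phase turned out 7.3 kcal/mol too low.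

Next comes the zero-point correction, with a barrier that comes to 27.9 kcal/mol in electronic energy with zero-point energy above the separated molecules at ωB97M-V/def2-TZVP//B3LYP-D3(BJ)/def2-SVP in the gas phase. Enthalpy brings a barrier that comes to 26.6 kcal/mol in enthalpy above the separated molecules at ωB97M-V/def2-TZVP//B3LYP-D3(BJ)/def2-SVP in the gas phase. The free energy of activation is the free energy of the saddle point minus that of the separated molecules, the quantity on which a rate depends. The harmonic treatment yields a barrier that comes to 42.4 kcal/mol in free energy (harmonic, 1 atm) above the separated molecules at ωB97M-V/def2-TZVP//B3LYP-D3(BJ)/def2-SVP in the gas phase. Treating the low modes after Grimme yields a barrier that comes to 42.5 kcal/mol in free energy (low modes after Grimme, 1 atm) above the separated molecules at ωB97M-V/def2-TZVP//B3LYP-D3(BJ)/def2-SVP in the gas phase. The change of standard state brings a barrier that comes to 40.5 kcal/mol in free energy (harmonic, 1 M) above the separated molecules at ωB97M-V/def2-TZVP//B3LYP-D3(BJ)/def2-SVP in the gas phase. With the low modes after Grimme, the same standard state brings a barrier that comes to 40.6 kcal/mol in free energy (low modes after Grimme, 1 M) above the separated molecules at ωB97M-V/def2-TZVP//B3LYP-D3(BJ)/def2-SVP in the gas phase.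

Turning to the level of theory, the barrier in electronic energy above the separated molecules in the gas phase, always with the saddle point and the minima on both sides as optimised at B3LYP-D3(BJ)/def2-SVP, comes to 17.8 kcal/mol at B3LYP-D3(BJ)/def2-SVP, 22.8 kcal/mol at B3LYP-D3(BJ)/def2-TZVP, 22.0 kcal/mol at ωB97X-D/def2-SVP, 26.2 kcal/mol at ωB97X-D/def2-TZVP and 25.3 kcal/mol at ωB97M-V/def2-TZVP. Each of these can be set against the geometry's own level. With the functional kept, in electronic energy in the gas phase, the change from B3LYP-D3(BJ)/def2-SVP to B3LYP-D3(BJ)/def2-TZVP//B3LYP-D3(BJ)/def2-SVP raises the barrier, counted from the separated molecules, by 5.0 kcal/mol. With the basis set kept, in electronic energy in the gas phase, the change from B3LYP-D3(BJ)/def2-SVP to ωB97X-D/def2-SVP//B3LYP-D3(BJ)/def2-SVP raises the barrier, counted from the separated molecules, by 4.2 kcal/mol. With both exchanged, in electronic energy in the gas phase, the change from B3LYP-D3(BJ)/def2-SVP to ωB97X-D/def2-TZVP//B3LYP-D3(BJ)/def2-SVP raises the barrier, counted from the separated molecules, by 8.4 kcal/mol.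

The step ends in a reaction energy that comes to -29.6 kcal/mol in electronic energy between the separate, relaxed molecules of the two sides at ωB97M-V/def2-TZVP//B3LYP-D3(BJ)/def2-SVP in the gas phase. The blind forecast of -21.0 kcal/mol for the reaction energy in electronic energy between the separate, relaxed molecules of the two sides at ωB97M-V/def2-TZVP//B3LYP-D3(BJ)/def2-SVP in the gas phase turned out 8.6 kcal/mol too high. The path has a reaction energy that comes to -27.3 kcal/mol in electronic energy between the minima at the two ends of the path at ωB97M-V/def2-TZVP//B3LYP-D3(BJ)/def2-SVP in the gas phase. It also has a reaction energy that comes to -23.9 kcal/mol in electronic energy between the minima at the two ends of the path at B3LYP-D3(BJ)/def2-SVP in the gas phase.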